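Look at the reaction on the board: `CO[C:1]1=[CH:4][C:5](=O)[C@H:8]1C(F)F>>CO/[C:1]([CH:4]=[C:5]=O)=[CH:8]\C(F)F`. On the left, four carbons make the ring. C1 carries a methoxy group, C4 a single hydrogen, C5 the carbonyl oxygen, and C8 a hydrogen and a difluoromethyl group. Which bonds must change? C5-C8 breaks, C5-C4 rises to a double bond, C1-C8 rises to a double bond, and C4-C1 drops to a single bond.

The step drawn here, read from left to right, is an electrocyclic ring opening of a cyclobutenone to a vinylketene.

What height might a forecaster pencil in from the drawing alone? The forecaster reasoned that the barrier would come from releasing the four-membered ring against the cost of stretching a single bond and building the ketene. It expected the methoxy group on C1 to ease the partly open transition structure. It thought the difluoromethyl group on C8 would leave the cost unchanged. And the end of the step? The forecaster argued that the lost ring and the new cumulated ketene would roughly cancel. It expected the loss of a sigma bond to leave the product above the reactant.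

Now fix the convention: unless something else is named, an energy here is an electronic energy at ωB97M-V/def2-TZVP on geometries from B3LYP-D3(BJ)/def2-SVP in the gas phase, and a barrier is counted from the reactant at its lowest located minimum. For the saddle point, the calculation finds a 26.3 kcal/mol barrier in electronic energy above the reactant at its lowest located minimum at ωB97M-V/def2-TZVP//B3LYP-D3(BJ)/def2-SVP in the gas phase. The blind forecast of 27.0 kcal/mol for the barrier in electronic energy above the reactant at its lowest located minimum at ωB97M-V/def2-TZVP//B3LYP-D3(BJ)/def2-SVP in the gas phase was 0.7 kcal/mol too high, which counts as a hit.

But which barrier do you mean? Start from that electronic energy and ask what zero-point energy does. You now have a 24.6 kcal/mol barrier in electronic energy with zero-point energy above the reactant at its lowest located minimum at ωB97M-V/def2-TZVP//B3LYP-D3(BJ)/def2-SVP in the gas phase.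

The enthalpy of activation is the heat content of the saddle point minus that of the reactant, which puts the thermal terms and the pressure-volume term on top of the zero-point energy. For this saddle point you read a 24.6 kcal/mol barrier in enthalpy above the reactant at its lowest located minimum at ωB97M-V/def2-TZVP//B3LYP-D3(BJ)/def2-SVP in the gas phase.

Then comes free energy, with every mode harmonic, and the step has a 24.1 kcal/mol barrier in free energy (harmonic, 1 atm) above the reactant at its lowest located minimum at ωB97M-V/def2-TZVP//B3LYP-D3(BJ)/def2-SVP in the gas phase. Treat the low modes after Grimme and you get a 24.4 kcal/mol barrier in free energy (low modes after Grimme, 1 atm) above the reactant at its lowest located minimum at ωB97M-V/def2-TZVP//B3LYP-D3(BJ)/def2-SVP in the gas phase.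

What about the standard state? The harmonic treatment now gives a 24.1 kcal/mol barrier in free energy (harmonic, 1 M) above the reactant at its lowest located minimum at ωB97M-V/def2-TZVP//B3LYP-D3(BJ)/def2-SVP in the gas phase. With the low modes after Grimme, you have a 24.4 kcal/mol barrier in free energy (low modes after Grimme, 1 M) above the reactant at its lowest located minimum at ωB97M-V/def2-TZVP//B3LYP-D3(BJ)/def2-SVP in the gas phase.

From where do you count? So far every count has started at the reactant's lowest minimum. The minimum at the reactant end of the path is a starting point of its own, and there you find a 25.1 kcal/mol barrier in electronic energy above the minimum at the reactant end of the path at ωB97M-V/def2-TZVP//B3LYP-D3(BJ)/def2-SVP in the gas phase.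

Where does the step lead? The path ends with a reaction energy of 5.9 kcal/mol in electronic energy between the minima at the two ends of the path at ωB97M-V/def2-TZVP//B3LYP-D3(BJ)/def2-SVP in the gas phase. You also find a reaction energy of 4.4 kcal/mol in electronic energy between the minima at the two ends of the path at B3LYP-D3(BJ)/def2-SVP in the gas phase. The step shows a reaction energy of 6.4 kcal/mol in electronic energy between the separate, relaxed molecules of the two sides at ωB97M-V/def2-TZVP//B3LYP-D3(BJ)/def2-SVP in the gas phase. The blind forecast of 2.0 kcal/mol for the reaction energy in electronic energy between the separate, relaxed molecules of the two sides at ωB97M-V/def2-TZVP//B3LYP-D3(BJ)/def2-SVP in the gas phase was 4.4 kcal/mol too low.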